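The bonds to be made and broken go by the atom labels of `C[C:1](=[O:6])[CH:2]=[C:7]=[O:9].C[C:10](c1ccccc1F)=[O:4]>>C[C:1]1=[CH:2][C:7](=[O:9])[O:4][C@:10](C)(c2ccccc2F)[O:6]1`.

As drawn, from left to right, this step is a [4+2] cycloaddition of an alpha-oxoketene with a carbonyl compound to a 1,3-dioxin-4-one.

Which bonds are made, and which are broken? O6-C10 forms and C7-O4 forms: two new bonds, each joining an oxygen to a carbon. No bond between two atoms is lost outright. The drawn structures show four further changes. O6-C1 drops to a single bond. C2-C7 drops to a single bond. C10-O4 drops to a single bond. C1-C2 rises to a double bond.

What does the alpha-oxoketene `C[C:1](=[O:6])[CH:2]=[C:7]=[O:9]` bring to these bonds? Its reacting unit is the four-atom row O6, C1, C2, C7. C1 bears a methyl group and O6, the ketone oxygen. C2 bears one hydrogen and links C1 to C7. C7 is the ketene carbon, doubly bonded to C2 and to O9. O6 and C7 are the two ends of the row.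

What does the carbonyl compound `C[C:10](=[O:4])c1ccccc1F` bring? It is a ketone, and its reacting unit is the pair C10 and O4. C10 bears a methyl group and a phenyl ring, and that ring carries fluorine on the carbon next to the one bonded to C10.

What is new in the product? A six-membered ring closes through O6, C1, C2, C7, O4 and C10. C10 now bears two ring oxygens beside its methyl group and its fluorinated ring, and it is drawn as a stereocentre. C7 bears O9 as a carbonyl oxygen.

Geometries from B3LYP-D3(BJ)/def2-SVP; on them electronic energies in the gas phase, barriers from the complex of the two partners. Counted from the separated molecules this step's barrier at M06-2X/def2-TZVP is 6.3 kcal/mol: the two first bind to a complex 7.6 kcal/mol below them, and it is from that complex that the climb to the saddle point starts; so the barriers here count from it.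

This step's barrier is 13.9 kcal/mol at M06-2X/def2-TZVP and 12.5 kcal/mol at ωB97M-V/def2-TZVP: it moves by -1.4 kcal/mol. For that change the class's median is -1.1 kcal/mol over 248 steps computed alike; eight of ten lie between -1.5 kcal/mol and -0.7 kcal/mol; this step lies inside that span. The barrier at M06-2X/def2-TZVP with the class's median added came within 0.4 kcal/mol of the barrier at ωB97M-V/def2-TZVP in eight of ten or more of these steps: allow for as much on a next step of the class. This step's own sum, 12.8 kcal/mol, misses its barrier at ωB97M-V/def2-TZVP by 0.3 kcal/mol: within the allowance; taken as it is, the barrier at M06-2X/def2-TZVP misses that at ωB97M-V/def2-TZVP by 1.4 kcal/mol; this step is one of the 248 steps counted.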